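`[H]/N=[CH:1]/[CH2:8][C:7](=O)O`

Start with the ring of four atoms in which the bonds change at the saddle point, C1, H1, C7 and C8, and find those atoms in the reaction as drawn: `[H]/N=[CH:1]/[CH2:8][C:7](=O)O>>N=[C:1]=[CH2:8].O=[CH:7]O`. What changes in this step is this: a carbon-hydrogen bond forms, a carbon-carbon bond breaks, a carbon-hydrogen bond breaks and a carbon-carbon single bond becomes a double bond; the class of this step holds steps that start from one molecule, taken from two public data sets and computed anew, that share one pattern of such changes with it. The class takes in which changing bonds share an atom and leaves out all else in a structure; in size the members go up to 10 non-hydrogen atoms. What is the reactant? It is one open chain of three carbons, with an imine at one end and a carboxylic acid at the other. Take it atom by atom. C1 is the imine carbon: you see a double bond to a nitrogen that bears one hydrogen, and C1 itself bears H1. C8 is the methylene carbon in the middle, with two hydrogens, joined to both C1 and C7. C7 is the acid carbon, with a doubly bonded oxygen and a hydroxyl group. Which bonds change? C1-H1 breaks and C7-H1 forms. C8-C7 breaks, and that cuts the chain between the methylene carbon and the acid carbon. C8-C1 rises to a double bond. One molecule gives two, then. What is new in them? You get a ketenimine, in which C1 is doubly bonded to both the nitrogen and C8, and you get formic acid, in which C7 now bears the former H1 beside its two oxygens. In this class one molecule passes through the saddle point; its barriers here are measured from the minimum at the reactant end of the path, at B3LYP-D3(BJ)/def2-SVP, on that level's own geometries and harmonic frequencies, the gas ideal at 1 atm, 298.15 K. Zero-point energy, thermal enthalpy and entropy all change on the way up; the first two changes, and minus the temperature times the third, make the electronic barrier a free energy of activation. This step's barrier is 90.8 kcal/mol in electronic energy and 86.3 kcal/mol in free energy: a correction of -4.5 kcal/mol. 270 of this class's steps give a median correction of -3.1 kcal/mol; their middle four fifths span -6.1 kcal/mol to -2.0 kcal/mol; the step told here lies inside that range. For a further step of the class: its electronic barrier less 3.1 kcal/mol, margin 3.0 kcal/mol: enough in at least four of five counted steps. Checked on this step itself: 87.7 kcal/mol from the rule, 86.3 kcal/mol from the calculation, a distance of 1.4 kcal/mol, inside the margin.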